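Notes to self on this step: `CC(=O)OC[C:3](=[O:8])[CH2:9][Si:2](C)(C)C>>CC(=O)OC[C:3]([O:8][Si:2](C)(C)C)=[CH2:9]`.

The forecaster thought that silicon would leave C9 and land on O8. The step drawn here, read from left to right, is a 1,3-shift of a silyl group from carbon to oxygen. Reading the drawing: Si2 carries three methyl groups and sits on the methylene carbon C9, C9 is joined to the carbonyl carbon C3, and O8 is the carbonyl oxygen. C3 also carries a methylene arm that ends in the ester group. Si2-O8 forms and Si2-C9 breaks; C9-C3 rises to a double bond and C3-O8 drops to a single bond.

The forecaster pictured a single concerted event around a small ring of silicon, C9, C3 and O8. That picture would have silicon briefly bound to its three methyl groups plus both the departing carbon and the arriving oxygen. The forecaster reasoned that trading a silicon-carbon bond for a stronger silicon-oxygen bond would make the step downhill. The forecaster judged that the tight ring would keep the barrier up despite that favourable exchange. The forecaster expected Si2-C9 to be stretched past its normal value at the transition state, and it expected Si2-O8 to be still elongated there. The forecaster reasoned that both bonds would be partly made or broken at once, so it expected a central transition state.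

Now the geometry, starting on the silicon-carbon side. In the calculation the path opens with Si2-C9 measuring 1.94 Å at the reactant end of the path. The optimised saddle point has Si2-C9 measuring 2.31 Å at the transition state, and the forecast of 2.25 Å for Si2-C9 was 0.06 Å too short, which counts as a hit.

Over to the oxygen side, where the path closes with Si2-O8 measuring 1.71 Å at the product end of the path. The saddle point itself comes with Si2-O8 measuring 2.03 Å at the transition state; the forecast of 1.95 Å for Si2-O8 was 0.08 Å too short, which counts as a hit.

How is the electron density shared out at that saddle point, and how far have the bonds come? For both questions, charges are IAO charges and bond orders are Wiberg bond orders in the IAO basis, at B3LYP-D3(BJ)/def2-SVP. Charges next, atom by atom. The reactant has 1.12 e on Si2 at the reactant end of the path, and the saddle point has 1.22 e on Si2 at the transition state. On the oxygen the pair reads -0.43 e on O8 at the reactant end of the path and then -0.53 e on O8 at the transition state. The methylene carbon shows -0.57 e on C9 at the reactant end of the path and then -0.52 e on C9 at the transition state.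

Then the bonds. The two bonds to silicon show a bond order of 0.36 for Si2-O8 and a bond order of 0.33 for Si2-C9. The other pair in the same structure shows a bond order of 1.41 for C9-C3 and a bond order of 1.36 for C3-O8. Put as progress, Si2-O8 has made 48% of its change in bond order, and Si2-C9 has made 58% of its change in bond order. On average the two forming and breaking bonds stand at 53% of their change in bond order. The computed structure also comes with a synchronicity of 0.90 at the transition state. The blind forecast that the transition state would be central holds: this is a central transition state. The path runs in one stage.

Energies now, and the convention for them: energies are given in electronic energy at ωB97M-V/def2-TZVP//B3LYP-D3(BJ)/def2-SVP in the gas phase, unless something else is named, and a barrier is counted from the reactant at its lowest located minimum. The step as a whole comes with a reaction energy in electronic energy between the separate, relaxed molecules of the two sides at ωB97M-V/def2-TZVP//B3LYP-D3(BJ)/def2-SVP in the gas phase that comes to -7.3 kcal/mol.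

A note on the medium, for later reference. Going from the gas phase to the SMD (solvation model based on density) continuum model of acetonitrile at B3LYP-D3(BJ)/def2-SVP, in electronic energy, moves the barrier, counted from the reactant at its lowest located minimum, by 0.9 kcal/mol, which counts as about the same. Going from the gas phase to the SMD (solvation model based on density) continuum model of toluene at B3LYP-D3(BJ)/def2-SVP, in electronic energy, moves the barrier, counted from the reactant at its lowest located minimum, by 0.5 kcal/mol, which counts as about the same.

Last comes the height of the climb itself. Keeping the structures of the saddle point and of the minima on both sides as B3LYP-D3(BJ)/def2-SVP gave them, the barrier in electronic energy above the reactant at its lowest located minimum in the gas phase is 38.0 kcal/mol at B3LYP-D3(BJ)/def2-SVP, 35.7 kcal/mol at B3LYP-D3(BJ)/def2-TZVP, 34.4 kcal/mol at PBE0-D3(BJ)/def2-TZVP, 37.1 kcal/mol at ωB97X-D/def2-TZVP and 33.7 kcal/mol at ωB97M-V/def2-TZVP. The blind forecast of 32.0 kcal/mol for the barrier in electronic energy above the reactant at its lowest located minimum at ωB97M-V/def2-TZVP//B3LYP-D3(BJ)/def2-SVP in the gas phase was 1.7 kcal/mol too low, which counts as a hit.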